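`FC(F)(F)[C:7]([CH:6]=[C:8]=[O:10])=[O:9].Cl[C:1]#[CH:3]>>FC(F)(F)[c:7]1[cH:6][c:8](=[O:10])[cH:3][c:1](Cl)[o:9]1`

`FC(F)(F)[C:7]([CH:6]=[C:8]=[O:10])=[O:9].C[C:1]#[CH:3]>>C[c:1]1[o:9][c:7](C(F)(F)F)[cH:6][c:8](=[O:10])[cH:3]1`

Read from left to right, both reactions drawn here are of one class: each is a [4+2] cycloaddition of an alpha-oxoketene with an alkyne to a 4H-pyran-4-one.

The single change between the two structures is the group on C1 of the alkyne: a chlorine atom in the chloro member, a methyl group in the methyl member. The other alkyne carbon, C3, carries hydrogen in both. The partner of each alkyne is one and the same alpha-oxoketene: a ketene unit, with C6 double-bonded to C8 and C8 double-bonded to O10, in which C6 is attached to the ketone carbon C7. C7 bears the oxygen O9 and a trifluoromethyl group. The chain O9, C7, C6, C8 supplies four ring atoms, with O9 and C8 at its ends, and the alkyne supplies C1 and C3. Two bonds form, O9-C1 and C8-C3, and no bond breaks. O9-C7 drops to a single bond, C6-C8 drops to a single bond, C7-C6 rises to a double bond, and C1-C3 passes from triple to double. The changed group stands directly on C1, an atom that gains a bond. Each product is a six-membered ring holding one oxygen, with a ketone carbonyl opposite it. The trifluoromethyl group stands on one carbon beside the ring oxygen, and chlorine in the chloro member or methyl in the methyl member stands on the other.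

The numbers compared are electronic energies in the gas phase; the geometries come from B3LYP-D3(BJ)/def2-SVP for both levels; no lower barrier is named where the two lie within 1.0 kcal/mol; the two barriers have one kind of zero: the separated molecules. At B3LYP-D3(BJ)/def2-SVP, the chloro member has a barrier of 13.2 kcal/mol and the methyl member one of 9.8 kcal/mol, a gap of 3.4 kcal/mol with the methyl member as the lower. For the chloro member the barrier at B3LYP-D3(BJ)/def2-TZVP is 16.1 kcal/mol, for the methyl member it is 12.9 kcal/mol, a gap of 3.2 kcal/mol with the methyl member as the lower. With the change of level the chloro member's barrier moves by +2.9 kcal/mol and the methyl member's by +3.1 kcal/mol; the gap between the two, counted as the methyl member's barrier less the chloro member's, changes from -3.4 kcal/mol to -3.2 kcal/mol, by 0.2 kcal/mol. Taking the counted pairs of the class together, 299 pairs of 216 reactions, a barrier's move has a median size of 3.6 kcal/mol, a gap's move one of 0.3 kcal/mol, and eight of ten gaps move by no more than 0.6 kcal/mol; the order that is called at B3LYP-D3(BJ)/def2-SVP, in 196 pairs, stands at B3LYP-D3(BJ)/def2-TZVP in 179, is turned round in none and is too close to call in 17; the count holds this pair too. For a further pair of this class, carry the gap over from B3LYP-D3(BJ)/def2-SVP to B3LYP-D3(BJ)/def2-TZVP unchanged and allow 0.6 kcal/mol, which covers eight cases of ten; a single barrier is another matter: its median move, 3.6 kcal/mol, is at least twice the gap's, 0.3 kcal/mol; these numbers leave aside how near either level comes to the truth. This pair's gap moves by 0.2 kcal/mol, within the 0.6 kcal/mol that eight of ten keep; the pair's order holds: the methyl member has the lower barrier at B3LYP-D3(BJ)/def2-SVP and at B3LYP-D3(BJ)/def2-TZVP.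

How often such an estimate holds was counted on some computed cases of the class; for further cases it may hold less often.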